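Which bonds have to be made and broken in `C[n:6]1[n:4][n:1][c:8](-c2ccc(Cc3ccccc3)o2)[n:3]1>>C[N-:6][N+:3]#[C:8]c1ccc(Cc2ccccc2)o1.[N:4]#[N:1]`? C8-N1 and N6-N4 break, and no new bond forms.

As drawn, from left to right, this step is a loss of dinitrogen from a 2-substituted tetrazole to a nitrile imine.

Start with the reactant. What is its ring? It has five members, in the order N6, N4, N1, C8, N3 and back to N6, which gives you four nitrogens and one carbon. Where are the substituents? N6 carries a methyl group. C8 carries a furan ring, bound through a furan carbon next to the furan oxygen. The other carbon next to that oxygen bears a benzyl group, a methylene unit that links the furan to a phenyl ring. N4, N1 and N3 carry no substituent, and the reactant is drawn without formal charges.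

Now cut the two bonds. What do you get? N4 and N1 make up the small product, dinitrogen, `[N:4]#[N:1]`, drawn with a triple bond N4-N1. The ring is now open, and the other product is `C[N-:6][N+:3]#[C:8]c1ccc(Cc2ccccc2)o1`, a three-atom chain of C8, N3 and N6. You read a triple bond at C8-N3 and a single bond at N3-N6. Which atoms bear formal charges? N3 is drawn with a positive charge and N6 with a negative one, and the two cancel, leaving the molecule neutral overall.

Each barrier stands above the reactant at its lowest located minimum; a solvent model enters by single points alone, on the geometries optimised in the gas phase; one level serves throughout, B3LYP-D3(BJ)/def2-SVP, and the energies are electronic.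

From the gas phase to a conductor-like polarizable continuum model of toluene this step's barrier goes from 43.3 kcal/mol to 45.2 kcal/mol, and the shift is +1.9 kcal/mol.

With 274 steps of this class counted, the median of the shifts is +1.7 kcal/mol, and +0.6 kcal/mol to +2.0 kcal/mol is the span of eight in ten; this step is one of the counted; it lies within that span.

Where a further step of this class comes in, the barrier in the conductor-like model of toluene is estimated as the one in the gas phase plus 1.7 kcal/mol; the margin that goes with the estimate is 1.1 kcal/mol, the span's greatest distance from the median; the margin speaks of the shift alone and leaves open whether the continuum model is right; the margin of this class is larger than half of its median shift (1.1 kcal/mol against 1.7 kcal/mol): in eight of ten counted steps the barrier shifts the same way, by +0.6 kcal/mol at one end and +2.0 kcal/mol at the other.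

On the present step 43.3 kcal/mol plus 1.7 kcal/mol comes out at 45.0 kcal/mol; computed in the conductor-like model of toluene, the barrier is 45.2 kcal/mol, and that leaves 0.2 kcal/mol, inside the margin; had nothing been added, 1.9 kcal/mol would lie between the two.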